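`COC(OC)/[CH:9]=[CH:7]\[CH2:4][N:8]=[N+:1]=[N-:2]`

Two bonds have to change here: N2-C9 has to form and N8-C4 has to break. The step as drawn is `COC(OC)/[CH:9]=[CH:7]\[CH2:4][N:8]=[N+:1]=[N-:2]>>COC(OC)[C@@H:9]([CH:7]=[CH2:4])[N:2]=[N+:1]=[N-:8]`. The step drawn here, read from left to right, is a [3,3]-sigmatropic shift of an allylic azide (Winstein rearrangement).

Read the left side the way you read any substrate off a bottle. C4 is a methylene carbon that carries the azide through N8, and the chain of nitrogens runs N8, N1, N2, with N2 at the free end. C4 is joined to C7, and C7 carries a double bond to C9. C9 in turn holds the carbon with the two methoxy groups. On the right side the same three nitrogens sit on C9, attached through N2, so the chain has turned end for end and N8 is now the free terminus. C9 has become a stereocentre that holds a hydrogen, the azide, the carbon with the two methoxy groups, and C7. C7-C9 drops to a single bond and C4-C7 rises to a double bond, so C4 ends up as a methylene end on a vinyl group. The two methoxy groups come through as drawn. For someone who wants to make the azide on C9 from the one on C4, the useful facts are the height of the step and the balance between its two ends.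

Now the ground rules for the numbers: what follows is electronic energy at B3LYP-D3(BJ)/def2-SVP in the gas phase, with each barrier counted from the minimum at the reactant end of the path, wherever nothing else is named. Likewise, the bond orders are of Wiberg's kind, in the IAO basis. The path has a single stage.

Take the pair N2 and C9 and the pair N8 and C4 as the distances to watch. At 3% of the stretch of the path in which the bonds change, the electronic energy at B3LYP-D3(BJ)/def2-SVP in the gas phase is 11.5 kcal/mol above the minimum at the reactant end of the path, with N2-C9 at 2.61 Å (bond order 0.04), N8-C4 at 1.55 Å (0.87).

Where does the transition state lie? The transition state comes at 47% of the stretch of the path in which the bonds change. How far has the change gone there, judged by the bond orders? Early or late is judged here by the bond orders: on average the two forming and breaking bonds have come 49% of their way at the transition state (early under 40%, late over 60%), which makes it central; the place on the way, in per cent of the stretch, is a second measure. How high is the step? The climb comes out as a barrier that comes to 26.1 kcal/mol in electronic energy above the minimum at the reactant end of the path at B3LYP-D3(BJ)/def2-SVP in the gas phase. Next to it stands a barrier that comes to 27.8 kcal/mol in electronic energy above the minimum at the reactant end of the path at ωB97M-V/def2-TZVP//B3LYP-D3(BJ)/def2-SVP in the gas phase.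

On top, the atoms to look at are again N2, C9, N8 and C4. At 47% of the stretch of the path in which the bonds change, the electronic energy at B3LYP-D3(BJ)/def2-SVP in the gas phase is 26.1 kcal/mol above the minimum at the reactant end of the path, with N2-C9 at 2.10 Å (bond order 0.36), N8-C4 at 2.10 Å (0.37). The point at 47% of that stretch is not the path's end: its energy stands 24.8 kcal/mol above the minimum at the product end of the path. The step as a whole carries a reaction energy of 1.3 kcal/mol in electronic energy between the minima at the two ends of the path at B3LYP-D3(BJ)/def2-SVP in the gas phase.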